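An azide group and a methyl ester group sit on one pyrimidine ring in the reactant of this step: `COC(=O)c1cn[c:9]([N:5]=[N+:3]=[N-:1])[n:2]c1>>COC(=O)c1cn[c:9]2[n:5][n:3][n:1][n:2]2c1`. As drawn, from left to right, this step is an azide-tetrazole ring closure.

What stands at the reacting atoms? The azide group is bound to the ring carbon C9 through N5, and its chain runs on through N3 to the end atom N1. N2 is a ring nitrogen bonded to C9, and a second ring nitrogen, unlabelled, stands on the other side of C9. The ester group sits on the ring carbon opposite C9. In the reactant as drawn, N3 carries a formal positive charge and N1 a formal negative one.

Which bond is new on the product side? N2-N1 forms, joining the end atom of the azide chain to the ring nitrogen.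

Which bond is gone? The drawing shows none broken: every bond of the reactant has its counterpart between the same two atoms in the product.

What is the product? It is a single molecule with two fused rings, a five-membered tetrazole ring on the six-membered pyrimidine ring, and it is drawn with no formal charges. The two rings share C9 and N2.

What becomes of the link to the former azide group? C9-N5, a single bond in the reactant, gains double-bond character as part of the new ring.

Energies, geometries and harmonic frequencies alike come from B3LYP-D3(BJ)/def2-SVP, gas phase; both reaction energies are differences between the reactant and the product, each at its lowest located minimum, product side less reactant side; in this class one molecule becomes another. A correction of +0.8 kcal/mol leads from this step's reaction energy of 6.9 kcal/mol in electronic energy to 7.7 kcal/mol with zero-point energy. With the count of molecules unchanged no vibration is won from free motion or lost to it; each vibration holds zero-point energy even at absolute zero, and the correction comes from how stiff the vibrations are on either side. Over all 14,077 computed steps in which one molecule becomes another, whatever their class, none larger than 26 non-hydrogen atoms, the median of the corrections is 0.0 kcal/mol and four in five fall between -0.9 kcal/mol and +1.8 kcal/mol; a step of an unknown class can go by its electronic reaction energy alone, give or take 1.8 kcal/mol. Narrowed to this class (401 counted steps) the median correction is +1.0 kcal/mol and four in five fall between +0.9 kcal/mol and +1.7 kcal/mol; the step told here stands under that range. The class's rule gives a further step's reaction energy with zero-point energy as its electronic reaction energy plus 1.0 kcal/mol, give or take 0.7 kcal/mol, as far as that range reaches from the median; a margin here is on the correction alone, not on the reaction energy's own accuracy. This step by the coarser rule: 6.9 kcal/mol unchanged, against 7.7 kcal/mol from the calculation, a gap of 0.8 kcal/mol, inside that rule's margin of 1.8 kcal/mol. With the class's median instead, 6.9 kcal/mol plus 1.0 kcal/mol makes 7.9 kcal/mol, 0.2 kcal/mol away from the computed 7.7 kcal/mol, inside the class's margin of 0.7 kcal/mol; here the class's rule comes nearer; since the class's margin is the longer side of the class's range, a step beyond the end nearer the median can still lie inside that margin.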